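Groups first, straight off the drawing: `COc1ccc([C:2]#[N+:6][CH2-:8])cc1.FC(F)(F)[C:3]#[N:5]>>COc1ccc([C:2]2=[N:6][CH2:8][N:5]=[C:3]2C(F)(F)F)cc1`. On the left, C2 carries a para-methoxyphenyl ring and C3 a trifluoromethyl group, while C8 is a methylene end with two hydrogens and the formal negative charge. N6 holds the formal positive charge and stands between C2 and C8, and N5 is the bare terminal nitrogen of the cyano group. As drawn, from left to right, this step is a 1,3-dipolar cycloaddition of a nitrile ylide to a nitrile.

Now the molecules, one by one. The ylide is neutral overall, its two formal charges sitting on neighbouring atoms, and its triple bond runs from the positively charged nitrogen to the aryl-bearing carbon. Its partner is trifluoroacetonitrile, a small nitrile in which C3-N5 is a triple bond. The product is a neutral five-membered ring with three carbons and two nitrogens, and it carries no formal charge at all.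

Two bonds form. C2-C3 is new and joins the aryl-bearing carbon to the carbon with the trifluoromethyl group. C8-N5 is new too and joins the methylene end to the nitrile nitrogen. Going round the ring, the order is C2, N6, C8, N5, C3, and back to C2. C3-N5 is drawn as a double bond on the product side, and the ylide's triple bond is a double bond there as well. The methylene carbon C8 now stands between the two ring nitrogens, and the aryl ring and the trifluoromethyl group sit on adjacent ring carbons.

Only the level of the energy changes: the geometries are those of B3LYP-D3(BJ)/def2-SVP; the energies are electronic, in the gas phase; by reaction energy is meant the difference between the separate, relaxed molecules of the two sides. For this step the calculation gives a reaction energy of -70.4 kcal/mol at B3LYP-D3(BJ)/def2-SVP and of -73.1 kcal/mol at ωB97M-V/def2-TZVP; the shift is -2.7 kcal/mol. In this class, with 39 steps counted, the shift has a median of -2.9 kcal/mol, eight of ten from -3.7 kcal/mol to -2.3 kcal/mol; this step, one of those counted, lies inside that span. Given a further step of the class, the reaction energy at ωB97M-V/def2-TZVP is estimated as the one at B3LYP-D3(BJ)/def2-SVP less 2.9 kcal/mol, usually to within 0.8 kcal/mol, as far as that span reaches from the median; it is the shift's spread that the margin measures: how near either level comes to the true value is another matter. This step by the rule: -70.4 kcal/mol less 2.9 kcal/mol comes to -73.3 kcal/mol; the value computed at ωB97M-V/def2-TZVP is -73.1 kcal/mol; the difference, 0.2 kcal/mol, is inside the margin.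

How often such an estimate holds was counted on some computed cases of the class; for further cases it may hold less often.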